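I have a nitrogen compound and a selenium-bearing alkene here: what happens between them, and how high is the barrier?

Let us read the structures slowly, starting with the groups on the atoms that matter. The nitrogen compound is `C=C/[CH:7]=[N+:9](\C)[CH2-:2]`. Its nitrogen N9 bears a methyl group and a formal plus charge. On one side of N9 stands C7, joined to it by a double bond and carrying a vinyl group. On the other side stands C2, a methylene end with a formal minus charge. The other reactant is `C[Se][CH:8]=[CH2:6]`, an alkene whose C8 carries the methylseleno group and whose C6 is a plain terminal methylene.

So C7, N9 and C2 make a chain of three atoms with two open ends, and the alkene offers two carbons to those ends. Now look at what comes out: `C=C[C@@H:7]1[N:9](C)[CH2:2][CH2:6][C@H:8]1[Se]C`. Walk round its ring: N9, C2, C6, C8, C7 and back to N9, five atoms as drawn.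

Two bonds form in this step, C7-C8 and C2-C6. The drawing pairs the vinyl-bearing carbon C7 with the selenium-bearing carbon C8, and the methylene end C2 with the terminal methylene C6. The formal charges are gone in the product, where N9 is a neutral ring nitrogen that still bears its methyl group. The vinyl group stays on C7, and the methylseleno group stays on C8. Both of these ring carbons are stereocentres in the product, each with one hydrogen. At the saddle point the reacting atoms form a ring of five atoms, and the transition state is exo.

No structure was relaxed in a solvent: each number there rests on single points at the gas-phase geometries and is set against the gas phase; energies are electronic, at B3LYP-D3(BJ)/def2-SVP, the barrier counted from the complex of the two partners; 0.5 kcal/mol or less counts as about the same. For this step the calculation gives a barrier of 3.8 kcal/mol in the gas phase. Acetonitrile raises the barrier by 0.4 kcal/mol in the conductor-like model and raises it by 0.5 kcal/mol in SMD: both count as about the same as in the gas phase. In the product as drawn, C2 and C6 are neighbouring ring methylenes. Toluene raises the barrier by 0.2 kcal/mol in the conductor-like model and raises it by 0.3 kcal/mol in SMD: both count as about the same as in the gas phase. The product ring as drawn holds one nitrogen and four carbons. Acetonitrile and toluene leave the barrier about where the other does, 0.2 kcal/mol apart, both in the conductor-like model. By charge is meant the IAO charge. The labelled atoms are C2, C7 and N9 of the nitrogen compound and C6 and C8 of the alkene; at them C7-C8 and C2-C6 form, C7-N9 drops to a single bond and C8-C6 drops to a single bond. Signs aside, the labelled atoms bear 0.13 e less charge at the transition state than at the reactant end of the path. Take 100 steps computed alike whose labelled atoms bear over 0.10 e less charge, signs aside, at the transition state: acetonitrile in the conductor-like model lowers the barrier in 31 of them, leaves it about the same in 35 and raises it in 34; this step is among the 35 with about the same barrier; in SMD acetonitrile leaves this step's barrier about the same.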